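The question: which bonds change in the step `FC(F)(F)[C:4]#[N+:5][O-:1].COC(=O)[C:9]1=[CH:7]CCC1=O>>COC(=O)[C@:9]12C(=O)CC[C@H:7]1[C:4](C(F)(F)F)=[N:5][O:1]2`, and how high is its barrier?

Two bonds have to be made, C4-C7 and O1-C9, and none is broken outright as drawn. C7-C9 drops to a single bond. C4-N5 passes from a triple bond to a double bond. O1-N5 is drawn as a single bond on both sides of the arrow.

The partners can be read atom by atom. The left-hand one is a nitrile oxide: C4 carries the trifluoromethyl group and is triply bonded to N5, which bears a formal positive charge, and N5 is joined to O1, which bears a formal negative charge. The right-hand one is a five-membered carbon ring that holds a ketone and one double bond, C7-C9. C9 carries the methyl ester group and is bonded to the ketone carbon of the ring, while C7 carries one hydrogen and is bonded to a ring methylene. The labels say which end meets which: C4 joins C7, the hydrogen-bearing end of the double bond, and O1 joins C9, the end with the ester group.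

In the product, O1, N5, C4, C7 and C9 lie in sequence around a new ring, and this ring shares C7-C9 with the carbon ring. C4 is doubly bonded to N5 and keeps the trifluoromethyl group. C9 is bonded to O1, C7, the ester carbon and the ketone carbon. C7 and C9 are both stereocentres as drawn, and the product bears no formal charges. The ketone and the ester group stand unchanged.

At the saddle point the reacting atoms form a ring of five atoms, and a carbonyl group conjugated with the reacting double bond is s-cis to that bond. What remains to ask is how high this saddle point lies.

Each number in a solvent rests on single points at the gas-phase geometries, in electronic energy at B3LYP-D3(BJ)/def2-SVP, and is set against the gas phase; the barrier is counted from the complex of the two partners; up to 0.5 kcal/mol counts as about the same. For this saddle point the calculation gives a barrier of 13.4 kcal/mol in the gas phase. In the conductor-like model acetonitrile lowers the barrier by 1.2 kcal/mol and toluene lowers it by 0.7 kcal/mol. In SMD acetonitrile lowers the barrier by 1.1 kcal/mol and toluene raises it by 0.1 kcal/mol: the second counts as about the same as in the gas phase. For toluene SMD leaves the barrier 0.8 kcal/mol above the conductor-like model's, the larger of the two gaps between the models. The charges are IAO charges. The labelled atoms are O1, N5 and C4 of the nitrile oxide and C7 and C9 of the ring double bond; at them C4-C7 and O1-C9 form, C7-C9 drops to a single bond, C4-N5 passes from a triple to a double bond, and O1-N5 is drawn single throughout. Signs aside, the labelled atoms bear 0.16 e less charge at the transition state than at the reactant end of the path. In every 100 steps computed alike whose labelled atoms bear over 0.10 e less charge, signs aside, at the transition state, acetonitrile in the conductor-like model lowers the barrier in 31, raises it in 33 and leaves it about the same in 36: this step belongs to the 31 with the lower barrier; in SMD acetonitrile lowers this step's barrier.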